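What was there to see before any calculation? The forecaster could see the structures, the bonds that change, the level and the medium, and it could see no number of the calculation.

The step as drawn is `CC(=O)O/[C:3]([CH:6]=[O:4])=[C:1](\C)[CH3:8]>>CC(=O)O/[C:3](=[CH:6]/[OH:4])[C:1](C)=[CH2:8]`. On the left, C3 carries the acetoxy group and the aldehyde carbon C6, which is double-bonded to O4. C1 is joined to C3 by a double bond and carries two methyl groups, and C8 is the carbon of one of them, with H8 on it. From left to right, H8-O4 forms and H8-C8 breaks. C8-C1 and C3-C6 each rise to a double bond, while C1-C3 and C6-O4 each drop to a single bond.

As drawn, from left to right, this step is a [1,5] sigmatropic shift of hydrogen from a methyl group, cis to the carbonyl group, to the oxygen of an enone or enal, giving a dienol.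

What would one make of this from the drawing alone? The forecaster pictured H8 crossing from C8 to O4 within a cyclic arrangement of the atoms along the chain. It reasoned that a strong bond of the methyl group would have to stretch considerably toward a weakly basic carbonyl oxygen. The forecaster expected a barrier well above that of a simple proton transfer. An aldehyde going over into an enol should cost energy, and the forecaster reasoned that a step of that kind would have a product-like transition state. It expected H8-C8 to be stretched well past its normal length and H8-O4 to be still noticeably longer than in the enol. It guessed a value for the barrier and for each of these two lengths, and it judged the transition state to be late.

How high is the climb? For all that comes now, energies are given in electronic energy at ωB97X-D/def2-TZVP//B3LYP-D3(BJ)/def2-SVP in the gas phase, unless something else is named, and a barrier is counted from the minimum at the reactant end of the path. The calculation gives a barrier of 31.4 kcal/mol in electronic energy above the minimum at the reactant end of the path at ωB97X-D/def2-TZVP//B3LYP-D3(BJ)/def2-SVP in the gas phase. The blind forecast of 33.0 kcal/mol for the barrier in electronic energy above the minimum at the reactant end of the path at ωB97X-D/def2-TZVP//B3LYP-D3(BJ)/def2-SVP in the gas phase was 1.6 kcal/mol too high, which counts as a hit. Next comes a reaction energy of 12.3 kcal/mol in electronic energy between the minima at the two ends of the path at ωB97X-D/def2-TZVP//B3LYP-D3(BJ)/def2-SVP in the gas phase.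

Where does the migrating hydrogen stand at the top of that climb? The path opens with H8-C8 at 1.10 Å at the reactant end of the path. The calculation then places H8-C8 at 1.41 Å at the transition state. The forecast of 1.40 Å for H8-C8 was 0.01 Å too short, which counts as a hit. The new bond ends up with H8-O4 at 0.97 Å at the product end of the path. On the way there, the optimised structure has H8-O4 at 1.24 Å at the transition state. The forecast of 1.25 Å for H8-O4 was 0.01 Å too long, which counts as a hit.

What do the electrons do meanwhile? Here by bond order is meant the Wiberg bond order in the IAO basis, by charge the IAO charge, at B3LYP-D3(BJ)/def2-SVP. The path starts from a charge of 0.14 e on H8 at the reactant end of the path, and the computed saddle structure then carries a charge of 0.27 e on H8 at the transition state. The oxygen goes from a charge of -0.39 e on O4 at the reactant end of the path to a charge of -0.42 e on O4 at the transition state. The methyl carbon goes from a charge of -0.40 e on C8 at the reactant end of the path to a charge of -0.45 e on C8 at the transition state.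

How far has each bond come at the top? The two bonds to the hydrogen stand with a bond order of 0.43 for H8-C8 and a bond order of 0.43 for H8-O4. Along the chain, the bonds drawn single on the left have a bond order of 1.38 for C8-C1 and a bond order of 1.39 for C3-C6. The two drawn double on the left have a bond order of 1.31 for C1-C3 and a bond order of 1.42 for C6-O4. The path has a single stage. H8-C8 has covered 57% of the way to its product bond order at the transition state, and H8-O4 has covered 52% of the way to its product bond order. H8-C8 and H8-O4 are about equally far along at the transition state. On average the two forming and breaking bonds stand at 54% of their change in bond order at the transition state.

On the position of the saddle point along the path, the blind forecast that the transition state would be late does not hold: the transition state is central.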